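I start with what the drawing gives me. The step as drawn is `CCO[C:7]1=[CH:2][C:1](=O)[C@H:6]1C#N>>CCO/[C:7]([CH:2]=[C:1]=O)=[CH:6]/C#N`.

I read the left side. Four ring atoms: C1, C2, C7, C6. C1 carries the carbonyl oxygen. C2 carries one hydrogen and nothing else. C7 carries the ethoxy group through its oxygen. C6 carries the cyano group and one hydrogen, and it is a stereocentre as drawn. The ring double bond runs between C7 and C2. So the ethoxy group sits on a ring alkene carbon, and the cyano group sits on the carbon bonded to the carbonyl carbon.

Now the right side. The ring is gone. C1 has three neighbours on the left: its oxygen, C2 and C6. On the right it has two: its oxygen and C2. Each group stays on its own carbon. I count the atoms. Nothing enters and nothing leaves.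

I settle what must change. C1-C6 breaks. One bond breaks and none forms. C1-C2 rises to a double bond. C7-C6 rises to a double bond. C2-C7 drops to a single bond.

The step drawn here, read from left to right, is an electrocyclic ring opening of a cyclobutenone to a vinylketene.

Now the forecaster's turn. The forecaster reasoned that the ethoxy group on C7 should donate into the opening system. It reasoned that this donation should lower the barrier. The forecaster argued that the cyano group on C6 should accept density from the breaking bond. It thought that this should ease the opening somewhat. The forecaster judged that opening the ring would be the main driver. It assumed that turning the substituents would still cost energy. It expected a barrier below that of a ring without these groups. It expected the open form to lie near the reactant or slightly below it. The forecaster inferred a central transition state from that balance. The forecaster pictured bond cleavage and rotation coupled at a single transition state. It expected one smooth stage for the path.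

I take three questions to the path. Where does the saddle point lie? How high is it? What shape does the path have?

What follows is electronic energy at B3LYP-D3(BJ)/def2-SVP in the gas phase wherever nothing else is named, with each barrier counted from the minimum at the reactant end of the path. The charges are IAO charges and the bond orders are of Wiberg's kind, in the IAO basis.

The bond I watch is C1-C6, the one that breaks. I look at its length, its bond order and the energy. At 2% of the stretch of the path in which the bonds change the electronic energy at B3LYP-D3(BJ)/def2-SVP in the gas phase is 6.5 kcal/mol above the minimum at the reactant end of the path, with C1-C6 at 1.67 Å (bond order 0.79).

I stay with this bond. Where on the stretch does it reach its midway mark? C1-C6 is half changed at 47% of the stretch of the path in which the bonds change.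

And the saddle point, where does it lie? The transition state lies at 56% of that stretch. The blind forecast that the transition state would be central does not hold: judged by how far the bond changes have come, the transition state is late.

I commit to that and ask for the height. In the calculation the saddle point carries a barrier in electronic energy above the minimum at the reactant end of the path at B3LYP-D3(BJ)/def2-SVP in the gas phase that comes to 18.4 kcal/mol. Beside it stands a barrier in electronic energy above the minimum at the reactant end of the path at ωB97M-V/def2-TZVP//B3LYP-D3(BJ)/def2-SVP in the gas phase that comes to 21.3 kcal/mol. As for the height, the blind forecast of 25.0 kcal/mol for the barrier in electronic energy above the minimum at the reactant end of the path at B3LYP-D3(BJ)/def2-SVP in the gas phase was 6.6 kcal/mol too high.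

Now the shape of the path. The blind forecast that the path would run in one stage holds: the path runs in one stage.

I go over the top and keep my eye on the same bond. At 74% of the stretch of the path in which the bonds change the electronic energy at B3LYP-D3(BJ)/def2-SVP in the gas phase is 16.4 kcal/mol above the minimum at the reactant end of the path, with C1-C6 at 2.36 Å (bond order 0.20). The point at 74% of that stretch is not the path's end: its energy stands 18.3 kcal/mol above the minimum at the product end of the path. Last comes a -1.9 kcal/mol reaction energy in electronic energy between the minima at the two ends of the path at B3LYP-D3(BJ)/def2-SVP in the gas phase.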